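`COC(=O)[C@:1]12[C@@H](C)[C@H](SC)[C@H:7]([CH:9]=[CH:8]1)[O:5][C:4]2=O`

A: C1-C4 and C7-O5 are the bonds to watch in `COC(=O)[C@:1]12[C@@H](C)[C@H](SC)[C@H:7]([CH:9]=[CH:8]1)[O:5][C:4]2=O>>COC(=O)[C:1]1=[CH:8][CH:9]=[CH:7][C@@H](SC)[C@@H]1C.O=[C:4]=[O:5]`: both break, and carbon dioxide leaves the bridged ring system.

B: What else changes in the drawing?

A: C1-C8 rises to a double bond, C9-C7 rises to a double bond, and C8-C9 drops to a single bond. O5-C4 rises to a double bond in the departing molecule. The product `COC(=O)C1=CC=C[C@@H](SC)[C@@H]1C` keeps a six-membered ring.

B: And the one change between the two reactions?

A: This reactant carries a methylthio group. The other member, `COC(=O)[C@@:1]12[CH:8]=[CH:9][C@@H:7]([O:5][C:4]1=O)[C@H]([N+](=O)[O-])[C@H]2C`, carries a nitro group on the same carbon. That carbon is bonded to C7, the atom whose bond to O5 breaks: the group sits next to a reacting atom, on none itself.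

B: Two questions, then. How high is the barrier with each group, and what does the group do to C7-O5 and C1-C4 at the transition state?

A: Take the energy. Barriers are counted from the reactant at its lowest located minimum; unless something else is named they are given in electronic energy, in the gas phase, at ωB97M-V/def2-TZVP//B3LYP-D3(BJ)/def2-SVP. For the swap of groups, from the nitro member to the methylthio member the barrier in electronic energy above the reactant at its lowest located minimum at ωB97M-V/def2-TZVP//B3LYP-D3(BJ)/def2-SVP in the gas phase goes down by 3.3 kcal/mol, from 37.2 kcal/mol to 33.9 kcal/mol.

B: Now the saddle points. The group stands beside C7, and the bond to ask about next is C7-O5. How long is it?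

A: The optimised structures have C7-O5 measuring 2.12 Å at the transition state of the nitro member, and C7-O5 measuring 2.15 Å at the transition state of the methylthio member.

B: Then C1-C4, at the other bridgehead.

A: The calculation has C1-C4 measuring 1.82 Å at the transition state of the nitro member, and C1-C4 measuring 1.79 Å at the transition state of the methylthio member.

B: Bond orders and charges come next. What do those words mean here?

A: By bond order is meant the Wiberg bond order in the IAO basis, by charge the IAO charge, at B3LYP-D3(BJ)/def2-SVP.

B: Which of the two breaking bonds has come further in each member?

A: At the transition state of the nitro member, C7-O5 is further along than C1-C4, and C7-O5 is further along than C1-C4 at the transition state of the methylthio member. Along the path, the transition state is central in both members.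

B: What charge do the reacting atoms carry?

A: The two members are about the same in the charge on C1, the charge on C7, the charge on O5 and the charge on C4, all at the transition state.

B: Where does the step end?

A: With carbon dioxide gone, the reaction energy in electronic energy between the separate, relaxed molecules of the two sides at ωB97M-V/def2-TZVP//B3LYP-D3(BJ)/def2-SVP in the gas phase for the nitro member, -8.6 kcal/mol, and that for the methylthio member, -9.6 kcal/mol, are about the same.

B: And the barriers at the level of the geometries?

A: There, the barrier in electronic energy above the reactant at its lowest located minimum at B3LYP-D3(BJ)/def2-SVP in the gas phase for the nitro member, 29.6 kcal/mol, is higher than that for the methylthio member, 26.2 kcal/mol.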